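Student: When someone quotes "the barrier" of this cycloaddition, which number do they mean?

Tutor: Let us begin with the two molecules as drawn. The diene `Br/[CH:2]=[CH:9]/[CH:5]=[CH2:8]` carries a bromine atom on C2, while its other terminus, C8, is a plain methylene end. The alkene `N#C/[CH:4]=[CH:7]\C#N` carries one cyano group on C4 and one on C7. Two bonds form, C8-C4 and C2-C7, and they close the six-membered ring of `N#C[C@@H:7]1[C@H:2](Br)[CH:9]=[CH:5][CH2:8][C@@H:4]1C#N`. Within the diene, C8-C5 drops to a single bond, C9-C2 drops to a single bond, and C5-C9 rises to a double bond. In the alkene, C4-C7 drops to a single bond. At the transition state the reacting atoms form a ring of six atoms, and its shape is endo. There is one saddle point, then. How high does it lie, and how does the answer depend on the way it is counted?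

A convention comes before any energy: what follows is electronic energy at ωB97M-V/def2-TZVP on geometries from B3LYP-D3(BJ)/def2-SVP in the gas phase wherever nothing else is named, with each barrier counted from the separated molecules. Under that convention the calculation finds an 18.1 kcal/mol barrier in electronic energy above the separated molecules at ωB97M-V/def2-TZVP//B3LYP-D3(BJ)/def2-SVP in the gas phase.

Now we go through the kinds of energy in turn. With the vibrations of the resting molecules included, the result is a 19.8 kcal/mol barrier in electronic energy with zero-point energy above the separated molecules at ωB97M-V/def2-TZVP//B3LYP-D3(BJ)/def2-SVP in the gas phase. The thermal terms then lead to a 19.0 kcal/mol barrier in enthalpy above the separated molecules at ωB97M-V/def2-TZVP//B3LYP-D3(BJ)/def2-SVP in the gas phase. The free energy of activation is the free energy of the transition state counted from that of the starting molecules, and it is the quantity that enters a rate constant. For this step it comes out as a 32.7 kcal/mol barrier in free energy (harmonic, 1 atm) above the separated molecules at ωB97M-V/def2-TZVP//B3LYP-D3(BJ)/def2-SVP in the gas phase. On the shift itself, going from electronic energy to free energy (harmonic, 1 atm) at B3LYP-D3(BJ)/def2-SVP in the gas phase raises the barrier, counted from the separated molecules, by 14.6 kcal/mol. Treating the low modes differently yields a 33.3 kcal/mol barrier in free energy (low modes after Grimme, 1 atm) above the separated molecules at ωB97M-V/def2-TZVP//B3LYP-D3(BJ)/def2-SVP in the gas phase.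

What do other levels make of the same geometries? Side by side, the barrier in electronic energy above the separated molecules in the gas phase, always with the saddle point and the minima on both sides as optimised at B3LYP-D3(BJ)/def2-SVP, comes to 12.3 kcal/mol at B3LYP-D3(BJ)/def2-SVP, 23.4 kcal/mol at B3LYP/6-31G(d), 12.0 kcal/mol at B3LYP-D3(BJ)/6-31G(d), 16.6 kcal/mol at ωB97X-D/def2-SVP and 18.1 kcal/mol at ωB97M-V/def2-TZVP. Taking them singly, set against B3LYP-D3(BJ)/def2-SVP, B3LYP/6-31G(d)//B3LYP-D3(BJ)/def2-SVP raises the barrier, counted from the separated molecules, by 11.1 kcal/mol, both in electronic energy in the gas phase. Next, set against B3LYP-D3(BJ)/def2-SVP, B3LYP-D3(BJ)/6-31G(d)//B3LYP-D3(BJ)/def2-SVP moves the barrier, counted from the separated molecules, by 0.3 kcal/mol, which counts as about the same, both in electronic energy in the gas phase. Finally, set against B3LYP-D3(BJ)/def2-SVP, ωB97X-D/def2-SVP//B3LYP-D3(BJ)/def2-SVP raises the barrier, counted from the separated molecules, by 4.3 kcal/mol, both in electronic energy in the gas phase.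

What does a surrounding medium do? For one continuum, going from the gas phase to the SMD (solvation model based on density) continuum model of acetonitrile at B3LYP-D3(BJ)/def2-SVP, in electronic energy, lowers the barrier, counted from the separated molecules, by 2.3 kcal/mol. For another, going from the gas phase to the SMD (solvation model based on density) continuum model of toluene at B3LYP-D3(BJ)/def2-SVP, in electronic energy, moves the barrier, counted from the separated molecules, by 0.1 kcal/mol, which counts as about the same.

One choice remains, the standard state, and with it the same saddle point shows a 31.4 kcal/mol barrier in free energy (low modes after Grimme, 1 M) above the separated molecules at ωB97M-V/def2-TZVP//B3LYP-D3(BJ)/def2-SVP in the gas phase.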